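The azide `COc1cccc([N:2]=[N+:6]=[N-:1])c1` carries its methoxyphenyl ring on N2, with N6 in the middle of the nitrogen chain and N1 at the far end with no group on it. The alkyne `C[C:3]#[CH:8]` carries a methyl group on C3 and a hydrogen on C8. Each molecule thus brings two reacting ends, and in each molecule one end bears a group and the other does not.

In how many ways can these ends meet? In two ways, and each closes a ring of five atoms. On the substituted carbon at substituted nitrogen path, `COc1cccc([N:2]=[N+:6]=[N-:1])c1.C[C:3]#[CH:8]>>COc1cccc(-[n:2]2[n:6][n:1][cH:8][c:3]2C)c1`, N2-C3 and N1-C8 form. On the substituted carbon at terminal nitrogen path, `COc1cccc([N:2]=[N+:6]=[N-:1])c1.C[C:3]#[CH:8]>>COc1cccc(-[n:2]2[n:6][n:1][c:3](C)[cH:8]2)c1`, N2-C8 and N1-C3 form. In the product of the former, the methyl group stands on the ring atom bonded to the nitrogen that bears the aryl ring. In the product of the latter, C8 lies between the methyl-bearing carbon and N2.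

What would one expect of the two barriers from the structures alone? The forecaster reasoned that the electronic pairings of the ends would pull in opposite directions. It judged that neither pairing would clearly dominate. The forecaster argued that the methyl group would break the tie. The forecaster pictured the methyl group and the aryl ring side by side on the substituted carbon at substituted nitrogen path. The aryl ring would have to twist out of conjugation there to make room. The forecaster pictured the methyl group across the ring from the aryl group on the other path. The aryl ring could stay roughly coplanar there. The forecaster expected that the substituted carbon at terminal nitrogen path would have the lower barrier.

Energies are given in electronic energy at ωB97M-V/def2-TZVP//B3LYP-D3(BJ)/def2-SVP in the gas phase and a barrier is counted from the separated molecules, unless something else is named. The blind forecast that the substituted carbon at terminal nitrogen path would have the lower barrier does not hold: the barrier in electronic energy above the separated molecules at ωB97M-V/def2-TZVP//B3LYP-D3(BJ)/def2-SVP in the gas phase on the substituted carbon at substituted nitrogen path, 20.4 kcal/mol, and that on the substituted carbon at terminal nitrogen path, 21.1 kcal/mol, are about the same.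

What do the two transition states look like? The reacting atoms of the substituted carbon at substituted nitrogen path form a ring of five atoms at the transition state. The calculation places the forming bonds there at 2.29 Å for N2-C3 and 2.08 Å for N1-C8 at the transition state of the substituted carbon at substituted nitrogen path. The optimised structure on the other path has 2.20 Å for N2-C8 and 2.16 Å for N1-C3 at the transition state of the substituted carbon at terminal nitrogen path.

How do the two barriers stand beside each other? In the computed energies, the barrier in electronic energy above the separated molecules at ωB97M-V/def2-TZVP//B3LYP-D3(BJ)/def2-SVP in the gas phase of the substituted carbon at terminal nitrogen path and that of the substituted carbon at substituted nitrogen path lie 0.7 kcal/mol apart, which counts as about the same. The substituted carbon at substituted nitrogen path and the substituted carbon at terminal nitrogen path lie too close to name a winner.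

How far have the forming bonds come? Bond orders are Wiberg bond orders in the IAO basis, at B3LYP-D3(BJ)/def2-SVP. At the transition state of the substituted carbon at terminal nitrogen path, N1-C3 and N2-C8 are about equally far along. The mean share of their change in bond order that the two forming bonds have made at the transition state of the substituted carbon at substituted nitrogen path, 22%, and that at the transition state of the substituted carbon at terminal nitrogen path, 23%, are about the same. The transition state is early in both paths. On the balance of the two forming bonds, the synchronicity at the transition state of the substituted carbon at terminal nitrogen path, 0.98, is larger than that at the transition state of the substituted carbon at substituted nitrogen path, 0.85.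

And the two products? In the calculation, the reaction energy in electronic energy between the separate, relaxed molecules of the two sides at ωB97M-V/def2-TZVP//B3LYP-D3(BJ)/def2-SVP in the gas phase on the substituted carbon at substituted nitrogen path, -70.7 kcal/mol, and that on the substituted carbon at terminal nitrogen path, -71.3 kcal/mol, are about the same.

What remains at the level of the geometries? The barrier in electronic energy above the separated molecules at B3LYP-D3(BJ)/def2-SVP in the gas phase on the substituted carbon at substituted nitrogen path, 14.4 kcal/mol, and that on the substituted carbon at terminal nitrogen path, 15.3 kcal/mol, are about the same.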